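`c1ccc([CH:8]=[N+:9]=[N-:3])cc1.C[C:7]#[C:5]CO>>C[C:7]1=[C:5](CO)[C@H:8](c2ccccc2)[N:9]=[N:3]1`

`C[CH:8]=[N+:9]=[N-:3].C[C:7]#[C:5]CO>>C[C@@H:8]1[N:9]=[N:3][C:7](C)=[C:5]1CO`

The two reactions shown share their class: either one, taken from left to right as drawn, is a 1,3-dipolar cycloaddition of a diazo compound to an alkyne.

The phenyl member and the methyl member share one left-hand partner, the alkyne, with its triple bond between C5 and C7; C5 carries the hydroxymethyl group and C7 a methyl group. Each left-hand side also holds a diazo compound with the chain C8, N9, N3: C8 is doubly bonded to N9, N9 bears a positive formal charge and N3 a negative one. On the right-hand side of each stands one neutral molecule, a ring of five atoms made up of C8, N9, N3, C7 and C5. That ring has two bonds that the left-hand side does not have: C8-C5 and N3-C7 are new. The C8-N9 bond drops to a single bond. C5-C7, triple on the left, is a double bond on the right. The one group that is changed is the group on C8: a phenyl ring in the phenyl member, a methyl group in the methyl member. On both sides of each reaction that group is bonded directly to C8, an atom that gains a new bond, and on the right-hand side C8 is a ring atom.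

Lower means further towards the negative; at 1.0 kcal/mol or less apart, two reaction energies are too close to call; right-hand side less left-hand side, taken between the separate, relaxed molecules of the two sides: that is either member's reaction energy; the four numbers rest on the structures optimised at B3LYP-D3(BJ)/def2-SVP; what is compared throughout is the electronic reaction energy in the gas phase.

At M06-2X/def2-TZVP the phenyl member shows a reaction energy of -47.9 kcal/mol, the methyl member one of -53.6 kcal/mol: the methyl member is lower in reaction energy by 5.7 kcal/mol.

The reaction energies at ωB97M-V/def2-TZVP are -54.2 kcal/mol (the phenyl member) and -58.9 kcal/mol (the methyl member); the methyl member's reaction energy is the lower of the two, by 4.7 kcal/mol.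

Run the methyl member's reaction forwards and the phenyl member's backwards, on paper: the energy of that exchange is the methyl member's reaction energy less the phenyl member's.

Putting ωB97M-V/def2-TZVP in place of M06-2X/def2-TZVP shifts the phenyl member's reaction energy by -6.3 kcal/mol and the methyl member's by -5.3 kcal/mol; with its sign, the difference is -5.7 kcal/mol before and -4.7 kcal/mol after the change, 1.0 kcal/mol apart.

In this class, where 329 pairs of 315 reactions are counted, signs aside, the median is 5.1 kcal/mol for a reaction energy's shift and 0.4 kcal/mol for a difference's change, and 0.7 kcal/mol bounds the change in eight pairs out of ten; for the 261 pairs that can be ranked at M06-2X/def2-TZVP, the ranking at ωB97M-V/def2-TZVP is the same in 254, reversed in none and too close to call in 7; that count includes this pair.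

For one more pair from the class, the difference at ωB97M-V/def2-TZVP can be put equal to the one at M06-2X/def2-TZVP, a rule that is off by 0.7 kcal/mol or less eight times out of ten; in 254 of the 261 ranked pairs the lower member stays the same; one reaction energy alone shifts by 5.1 kcal/mol in the median, at least double the 0.4 kcal/mol of a difference; agreement between the two settings is counted; the accuracy of either level is a separate matter.

In this pair the difference changes by 1.0 kcal/mol, outside the rule's 0.7 kcal/mol; and the methyl member keeps the lower reaction energy from M06-2X/def2-TZVP to ωB97M-V/def2-TZVP.

How often such an estimate holds was counted on some computed cases of the class; for further cases it may hold less often.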